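Look at what sits on the reacting atoms in `Cl[C:9]1=[CH:7]C[CH:1]=[CH:3]1.Fc1cc(F)cc([CH:5]=[O:8])c1>>Fc1cc(F)cc([C@@H:5]2[C@H:7]3C[C@H:1]([CH:3]=[C:9]3Cl)[O:8]2)c1`. In the five-membered ring, chlorine stands on C9, the carbon right next to C7. C7 and C1 each carry one hydrogen, and a methylene group bridges them. C3 lies between C1 and C9. In the other molecule, C5 carries a hydrogen and a phenyl ring with two fluorines, and it is double-bonded to O8.

Which bonds have to change? Two bonds form, C7-C5 and C1-O8. C9-C3 rises to a double bond. C7-C9 and C3-C1 each drop to a single bond, and C5-O8 drops to a single bond as well. The step drawn here, read from left to right, is a hetero-Diels-Alder reaction of a diene with a heterodienophile. At the saddle point the reacting atoms form a ring of six atoms, and the shape is endo.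

That saddle point and the minima on both sides were optimised at B3LYP-D3(BJ)/def2-SVP. The other two levels are single points on those geometries. So what does a change of level do to the barrier, and how high does it stand at each level? Before you answer, fix the convention: unless something else is named, barriers are counted from the separated molecules and given in electronic energy, in the gas phase, at B3LYP-D3(BJ)/def2-SVP.

Take the shifts one level at a time. What does the dispersion term do? At B3LYP-D3(BJ)/def2-SVP, in electronic energy, the D3(BJ) dispersion term lowers the barrier, counted from the separated molecules, by 10.5 kcal/mol. And the move to ωB97X-D/def2-SVP? From B3LYP-D3(BJ)/def2-SVP to ωB97X-D/def2-SVP//B3LYP-D3(BJ)/def2-SVP the barrier, counted from the separated molecules, rises by 2.6 kcal/mol; both barriers are in electronic energy in the gas phase.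

Now, how high is the saddle point itself? With the saddle point and the minima on both sides kept as optimised at B3LYP-D3(BJ)/def2-SVP, the barrier in electronic energy above the separated molecules in the gas phase comes to 13.3 kcal/mol at B3LYP-D3(BJ)/def2-SVP, 23.8 kcal/mol at B3LYP/def2-SVP and 15.9 kcal/mol at ωB97X-D/def2-SVP.

What about the two sides of the reaction, you may ask? The calculation yields a reaction energy that comes to -9.3 kcal/mol in electronic energy between the separate, relaxed molecules of the two sides at B3LYP-D3(BJ)/def2-SVP in the gas phase. Beside it stands a reaction energy that comes to 0.3 kcal/mol in electronic energy between the separate, relaxed molecules of the two sides at B3LYP/def2-SVP//B3LYP-D3(BJ)/def2-SVP in the gas phase. The third figure is a reaction energy that comes to -14.3 kcal/mol in electronic energy between the separate, relaxed molecules of the two sides at ωB97X-D/def2-SVP//B3LYP-D3(BJ)/def2-SVP in the gas phase.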